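Nothing here is taken on trust, so the drawn reaction comes before any claim about it: `C1C[NH+:3]([C@](OCC(F)(F)F)(c2sccc2NC(=O)c2cc(ccc2)OC)[O-:8])CC1.[c:4]1(=[O:7])cccc[nH:10]1>>c1c(c([C@@]([OH:8])(OCC(F)(F)F)[N:3]2CCCC2)sc1)NC(c1cc(ccc1)OC)=O.[n:10]1cccc[c:4]1[OH:7]`. On the left, O8 bears the negative formal charge and N3 the positive one. Both sit on one tetrahedral carbon, which also bears the trifluoroethoxy group and a thiophene ring. That ring has an amide group on the neighbouring ring carbon. N3 is a ring nitrogen and carries H3. In the pyridone, N10 carries H10, and C4, next to N10, is drawn with a double bond to O7. On the right, O8 carries the former H10, O7 carries the former H3, and N3 and N10 each have lost their hydrogen. The step is a proton relay through 2-pyridone which converts a zwitterionic tetrahedral adduct into the neutral one.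

So two bonds form, O8-H10 and H3-O7, and two break, N3-H3 and N10-H10. What has to be known about them? How long are the two bonds to be lost on the left? The calculation gives N3-H3 of length 1.05 Å at the path's start and an N10-H10 distance of 1.05 Å at the path's start.

Now the saddle point. Which of the two oxygens is nearer its incoming hydrogen there? On the oxygen side, H3-O7 at the transition state, 1.27 Å, is longer than O8-H10, 1.19 Å. And which of the two nitrogens is further from its departing hydrogen? On the nitrogen side, N10-H10 in the transition structure, 1.29 Å, is longer than N3-H3, 1.23 Å. For comparison, the new bonds measure an O8-H10 distance of 1.00 Å at the end of the path and an H3-O7 distance of 1.00 Å at the path's end.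

Lengths need a second measure beside them. The bond orders are Wiberg values, taken from GFN2-xTB. What does each contact carry at the saddle point? The forming pair has O8-H10 with a bond order of 0.46 at the saddle and H3-O7 with a bond order of 0.38. The breaking pair has N3-H3 with a bond order of 0.49 and N10-H10 with a bond order of 0.42. And what of the bond between C4 and its oxygen in the pyridone ring? The computed structure has O7-C4 with a bond order of 1.33.

Only the energies remain open. Both geometries and energies were taken from OrbMol v2 (a neural network potential). Values are gas-phase electronic energy, counted from the path's first minimum, save where noted; in that minimum the molecules lie together as one complex. How high is the climb? This step has a barrier of 6.1 kcal/mol. And where do the two sides stand? The calculation comes to a reaction energy of 0.1 kcal/mol, between the minima at either end, the products staying together as one complex. The path started from a single initial conformer. The potential was fitted to ωB97M-V with def2-TZVPD. To agree with DFT on like steps, the energy of the saddle point was lowered by three tenths of a kcal/mol.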